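Read from the left side of `C[C@@]1(S(C)(=O)=O)C[C@@H:7]2[N:8]=[N:3][C@H:2]1[CH:6]=[N:9]2>>C[C@@]1(S(C)(=O)=O)C[CH:7]=[N:9][CH:6]=[CH:2]1.[N:3]#[N:8]`, the bridgehead C2 carries one hydrogen and is bonded to a quaternary carbon bearing a methyl group and a methylsulfonyl group, while the bridgehead C7 carries one hydrogen and is bonded to a methylene carbon. As drawn, from left to right, this step is a retro-Diels-Alder loss of dinitrogen from the bridged adduct of an azine and an alkene or allene. Three bridges of two atoms each join C2 to C7: N3 and N8, linked by a double bond; C6 and N9, also linked by a double bond; and the quaternary carbon with the methylene carbon. N3 and C6 are the bridge atoms on C2, and N8 and N9 are those on C7. Two bonds break, C2-N3 and N8-C7, and N3-N8 rises to a triple bond in the departing dinitrogen, `N#N`. In the ring that remains, C2-C6 rises to a double bond, C7-N9 rises to a double bond and N9-C6 drops to a single bond. The organic product `C[C@]1(S(C)(=O)=O)C=CN=CC1` is a six-membered ring. The two barriers told here count from the reactant at its lowest located minimum; in this class one molecule passes through the saddle point; all at B3LYP-D3(BJ)/def2-SVP in the gas phase, the geometries and harmonic frequencies too. Zero-point energy is what a molecule's vibrations keep at absolute zero; a barrier takes in its change from starting point to saddle point. -2.0 kcal/mol: that is the correction of this step, whose barrier is 10.2 kcal/mol in electronic energy and 8.2 kcal/mol with zero-point energy. Among 562 steps of this class the correction runs from -2.0 kcal/mol to -1.7 kcal/mol in four cases of five, with -1.9 kcal/mol as its median; the step told here lies at the lower end of that range. Taking 1.9 kcal/mol off the electronic barrier of each of these steps gave the one with zero-point energy to within 0.2 kcal/mol in at least four cases in five: the margin to keep. On this step the rule predicts 8.3 kcal/mol, the calculation finds 8.2 kcal/mol, 0.1 kcal/mol away, inside the margin.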